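Start with the groups that sit on and next to the reacting atoms in `C/[N:3]=[C:5](\C)[O:6][C:9](=O)CC#N>>C[N:3]([C:5](C)=[O:6])[C:9](=O)CC#N`. The step drawn here, read from left to right, is a Mumm rearrangement.

What do you have on the left? One open chain. N3 carries a methyl group and is joined by a double bond to C5. C5 carries a methyl group of its own, and its third neighbour is O6, held by a single bond. O6 is bonded in turn to C9, the carbon of an acyl group. What else does C9 bear? A carbonyl oxygen, drawn with a double bond, and a methylene carbon, and that methylene carbon carries a cyano group. So O6 bridges C5 and C9, and N3 stands three bonds away from C9 as drawn, through C5 and O6.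

Which bonds have to change? Go through the two sides atom by atom. N3 has no bond to C9 on the left and one on the right, so N3-C9 forms. O6 has a bond to C9 on the left and none on the right, so O6-C9 breaks. The acyl group with its cyano end therefore passes from O6 to N3, and the two sides are isomers. Two other bonds change in order: C5-O6 rises to a double bond, and C5-N3 drops to a single bond.

What is new in the product? N3 now bears three carbons, its methyl group, C5 and C9, and O6 is a carbonyl oxygen on C5, so two carbonyl groups share one nitrogen in an imide.

Both barriers are electronic energies in the gas phase, counted from the reactant at its lowest located minimum, on geometries from B3LYP-D3(BJ)/def2-SVP. 15.8 kcal/mol at B3LYP-D3(BJ)/def2-SVP, 15.5 kcal/mol at B3LYP-D3(BJ)/def2-TZVP: this step's barrier moves by -0.3 kcal/mol between the two. For that change the class's median is -0.1 kcal/mol over 96 steps computed alike; eight of ten lie between -0.6 kcal/mol and +0.5 kcal/mol; this step lies inside that span. A small median move, -0.1 kcal/mol: what counts on a next step of this class computed alike is the allowance, 0.6 kcal/mol around the barrier at B3LYP-D3(BJ)/def2-SVP with the median added: it held in eight of ten or more of these steps. For this step too the sum came within the allowance: 15.7 kcal/mol, 0.2 kcal/mol from its barrier at B3LYP-D3(BJ)/def2-TZVP; without the median added the miss is 0.3 kcal/mol; this step is itself among the 96 steps counted.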